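Here is the problem as we set it on the board. Take the step `C[C@H]1C[CH2:2]/[C:3]1=[N:8]\[OH:4]>>C[C@@H](C[CH3:2])[C:3]#[N+:8][O-:4]`, in which a four-membered ring opens and a hydrogen changes its partner. How high is the barrier above the reactant, and how long are C2-H4, C2-C3 and O4-H4 at the transition state? The convention for the answer is this.

The saddle point and the energies at ωB97X-D3/def2-TZVP are those of the data set of Grambow, Pattanaik and Green: electronic energies in the gas phase, each side as the set optimised it. The set checked that the motion of the imaginary mode fits the bonds that change and reports no path followed down from the saddle point. Bond orders (Wiberg, IAO basis) and IAO charges are ours, at B3LYP-D3(BJ)/def2-SVP on the set's geometries, as is any energy named at that level.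

We begin with the drawing. In the reactant `C[C@H]1C[CH2:2]/[C:3]1=[N:8]\[OH:4]`, C3 is a ring carbon doubly bonded to N8, and N8 carries the hydroxyl group made of O4 and H4. In the product `[CH3:2]C[C@H](C)[C:3]#[N+:8][O-:4]` the ring is gone. C2-C3 breaks, O4-H4 breaks, and C2-H4 forms. The reacting atoms C2, C3, N8, O4 and H4 make a ring of five at the saddle point.

What height would one write down from the structures alone? The forecaster reasoned that a five-atom ring is cramped for handing over a hydrogen and should cost extra. It reasoned that two strong bonds must be given up in one step, with only partial repayment expected from the new triple bond and from the opening of the small ring. The hydrogen was expected to lie roughly between its two heavy atoms, somewhat closer to oxygen than to carbon.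

Now the height. For this case the calculation gives a barrier above the reactant that comes to 67.0 kcal/mol. On that number, the blind forecast of 43.0 kcal/mol for the barrier came out 24.0 kcal/mol too low. The two sides differ by a 3.4 kcal/mol reaction energy. For the way back the calculation gives a reverse barrier of 63.5 kcal/mol above the product.

Next, where does H4 sit? At the saddle point we find C2-H4 at 1.32 Å and C2-C3 at 1.99 Å and O4-H4 at 1.39 Å at the transition state. On the carbon side, the forecast of 1.40 Å for C2-H4 came out 0.08 Å too long, which counts as a hit. On the oxygen side, the forecast of 1.20 Å for O4-H4 came out 0.19 Å too short.

How far has each bond changed in that one picture? In bond order, C2-H4 has made 56% of its change in bond order, and O4-H4 has made 60% of its change in bond order. For the ring bond, C2-C3 has made 62% of its change in bond order. On the saddle point's position: the transition state is central.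

The answer: a barrier of 67.0 kcal/mol above the reactant at ωB97X-D3/def2-TZVP; C2-H4 at 1.32 Å and C2-C3 at 1.99 Å and O4-H4 at 1.39 Å at the transition state.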